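Two reactions to keep side by side, the methoxy member `O=C1CC[N+:3](=[CH2:7])[N-:2]1.CO[CH:5]=[CH2:1]>>CO[C@H:5]1[N:2]2C(=O)CC[N:3]2[CH2:7][CH2:1]1` and the methyl member `O=C1CC[N+:3](=[CH2:7])[N-:2]1.C[CH:5]=[CH2:1]>>C[C@@H:5]1[N:2]2C(=O)CC[N:3]2[CH2:7][CH2:1]1`. The pair shown is made of two reactions of a single class: each time, from left to right as drawn, a 1,3-dipolar cycloaddition of an azomethine imine to an alkene.

The single change: a methoxy group in the methoxy member, where the methyl member has a methyl group. On the left-hand side, both members start from the azomethine imine `[CH2:7]=[N+:3]1CCC(=O)[N-:2]1`, a five-membered ring with a carbonyl group in it. Its N2 carries the negative formal charge and is bonded to the carbonyl carbon; its N3 carries the positive one and a double bond to C7, a methylene end outside the ring. The partner is the alkene `[CH2:1]=[CH:5]OC` in the methoxy member and `[CH2:1]=[CH:5]C` in the methyl member. The right-hand side is a single neutral molecule, `CO[C@@H:5]1[CH2:1][CH2:7][N:3]2CCC(=O)[N:2]12` or `C[C@H:5]1[CH2:1][CH2:7][N:3]2CCC(=O)[N:2]12`, made of two fused five-membered rings that share both nitrogens. For both members, C7-C1 forms and N2-C5 forms. C7-N3 drops to a single bond, and C1-C5 drops to a single bond. No connection between atoms is gone. The changed group stands directly on C5, an atom whose bonds change: on the left it is on the alkene carbon, on the right on the ring carbon bonded to N2.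

Either member's reaction energy is a difference between the separate, relaxed molecules of the two sides: right-hand side less left-hand side; the four reaction energies are electronic energies, computed for the gas phase; reaction energies are ranked with their signs, the more negative being the lower, and not ranked at 1.0 kcal/mol or less apart; reactants and products keep the structures optimised at B3LYP-D3(BJ)/def2-SVP, at whichever level their energy is computed. The methoxy member has a reaction energy of -43.4 kcal/mol at B3LYP-D3(BJ)/def2-SVP, the methyl member one of -44.6 kcal/mol: the methyl member is lower in reaction energy by 1.2 kcal/mol. At B3LYP-D3(BJ)/def2-TZVP, -35.0 kcal/mol is computed as the reaction energy of the methoxy member, -36.1 kcal/mol as that of the methyl member: the methyl member is lower in reaction energy by 1.1 kcal/mol. Subtracting the methoxy member's reaction energy from the methyl member's gives the energy of a formal exchange: the methyl member's reaction forwards, the methoxy member's backwards. From B3LYP-D3(BJ)/def2-SVP to B3LYP-D3(BJ)/def2-TZVP, +8.4 kcal/mol is the shift of the methoxy member's reaction energy and +8.5 kcal/mol that of the methyl member's; with its sign, the difference is -1.2 kcal/mol before and -1.1 kcal/mol after the change, 0.1 kcal/mol apart. From 303 reactions of this class 288 pairs were formed and counted: the median sizes are 8.8 kcal/mol for the shift of a reaction energy and 0.5 kcal/mol for the change of a difference; in eight pairs out of ten the change stays at 1.1 kcal/mol or less; ranking is possible at B3LYP-D3(BJ)/def2-SVP for 200 pairs: at B3LYP-D3(BJ)/def2-TZVP the ranking comes out the same in 179, opposite in none, too close to call in 21; this pair is one of the pairs counted for the class. On a further pair from this class, the difference at B3LYP-D3(BJ)/def2-TZVP can be put equal to the one at B3LYP-D3(BJ)/def2-SVP, a rule that is off by 1.1 kcal/mol or less eight times out of ten; the ranking is kept in 179 of 200 ranked pairs; one reaction energy alone shifts by 8.8 kcal/mol in the median, at least double the 0.5 kcal/mol of a difference; whether either level is right in itself, these counts do not say. Held against that rule, this pair's difference changes by 0.1 kcal/mol, within the rule's 1.1 kcal/mol; and the methyl member keeps the lower reaction energy from B3LYP-D3(BJ)/def2-SVP to B3LYP-D3(BJ)/def2-TZVP.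

How often such an estimate holds was counted on some computed cases of the class; for further cases it may hold less often.

B3LYP-D3(BJ)/def2-TZVP puts the reaction energies too high: on the same geometries ωB97M-V/def2-TZVP gives -46.6 kcal/mol for the methoxy member and -46.7 kcal/mol for the methyl member. By those values the two reaction energies are too close to rank.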